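In this series one diene, `C=C/C=C\C`, meets four aldehydes, and the group on the carbonyl carbon is the one thing that changes. The reaction as drawn for the difluoromethyl member is `C/[CH:6]=[CH:5]\[CH:1]=[CH2:7].FC(F)[CH:2]=[O:8]>>C[C@@H:6]1[CH:5]=[CH:1][CH2:7][C@@H:2](C(F)F)[O:8]1`. On the diene, C6 carries the methyl group and C7 is the unsubstituted methylene end, with C5 and C1 between them. On the aldehyde, C2 is the carbonyl carbon and O8 its oxygen, and C2 carries one hydrogen and the varied group.

Two bonds form in every member: C7-C2 and C6-O8. The ring that closes has six atoms: O8, C6, C5, C1, C7 and C2. These same atoms form the ring of six at each transition state. C2-O8 drops to a single bond. C7-C1 and C5-C6 drop to single bonds, and C1-C5 rises to a double bond. The product of the difluoromethyl member, `C[C@@H:6]1[CH:5]=[CH:1][CH2:7][C@@H:2](C(F)F)[O:8]1`, has the methyl group on C6 and the varied group on C2, the two carbons joined to O8.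

The varied group stands directly on C2, a reacting atom. In `[O:8]=[CH:2]C(F)F`, the difluoromethyl group, the atom joined to C2 is a carbon bearing two fluorines. In `[O:8]=[CH:2]C1OCCO1`, the 1,3-dioxolan-2-yl group, it is a ring carbon bearing the two oxygens of a saturated five-membered ring. In `[O:8]=[CH:2]c1ncco1`, the oxazol-2-yl group, it is a ring carbon between the oxygen and the nitrogen of an unsaturated five-membered ring, double-bonded to that nitrogen. In `CC(=O)OC[CH:2]=[O:8]`, the acetoxymethyl group, it is a methylene carbon bearing the single oxygen of an ester. By the atoms on that carbon, three members carry two heteroatoms there and the acetoxymethyl member carries one. By shape as drawn, the oxazol-2-yl and 1,3-dioxolan-2-yl members place a five-membered ring on C2, while the difluoromethyl and acetoxymethyl members carry open chains. Of the four, the oxazol-2-yl group alone joins C2 to an atom that carries a double bond.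

What would one expect from these drawings? The forecaster reasoned that the diene would be the electron-rich partner and that the aldehyde would be the acceptor. It reasoned that the barrier would fall as the group on C2 pulled electron density from the carbonyl. The forecaster reasoned that the small difluoromethyl group would make C2 the most electrophilic of the four and give the lowest barrier. The oxazol-2-yl group was expected to come second, since it should pull density from the carbonyl while conjugation would stabilise the starting aldehyde. The 1,3-dioxolan-2-yl group was expected to come third, since its two oxygens should pull strongly but its branched carbon should cost some of that gain. The forecaster reasoned that the one oxygen of the acetoxymethyl group would give the weakest pull and the highest barrier.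

Unless the sentence names something else, read every energy as electronic energy at ωB97M-V/def2-TZVP on geometries from B3LYP-D3(BJ)/def2-SVP in the gas phase and every barrier as measured from the separated molecules. Concerning the heights of the barriers, the blind forecast that the barriers would rise in the order the difluoromethyl member, the oxazol-2-yl member, the 1,3-dioxolan-2-yl member and the acetoxymethyl member does not hold: in rising order of the barrier in electronic energy above the separated molecules at ωB97M-V/def2-TZVP//B3LYP-D3(BJ)/def2-SVP in the gas phase: the difluoromethyl member, 22.2 kcal/mol, and the 1,3-dioxolan-2-yl member, 22.9 kcal/mol, about the same; the oxazol-2-yl member, 25.3 kcal/mol, and the acetoxymethyl member, 26.1 kcal/mol, about the same. The four barriers span a range of 3.9 kcal/mol between the lowest and the highest value of the barrier in electronic energy above the separated molecules at ωB97M-V/def2-TZVP//B3LYP-D3(BJ)/def2-SVP in the gas phase in the series.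

Now the reaction energies. In rising order of the reaction energy in electronic energy between the separate, relaxed molecules of the two sides at ωB97M-V/def2-TZVP//B3LYP-D3(BJ)/def2-SVP in the gas phase: the difluoromethyl member, -35.5 kcal/mol; the 1,3-dioxolan-2-yl member, -34.0 kcal/mol; the oxazol-2-yl member, -30.5 kcal/mol, and the acetoxymethyl member, -30.3 kcal/mol, about the same. Does the reaction energy go along with the barrier here? Among the four members, in every pair that differs in both, the lower barrier in electronic energy above the separated molecules at ωB97M-V/def2-TZVP//B3LYP-D3(BJ)/def2-SVP in the gas phase goes with the lower reaction energy between the separate, relaxed molecules of the two sides.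

Now the two new bonds at the transition state. In rising order of the length of C6-O8 at the transition state: the oxazol-2-yl member, 2.01 Å; the acetoxymethyl member, 2.08 Å; the 1,3-dioxolan-2-yl member, 2.12 Å, and the difluoromethyl member, 2.13 Å, about the same. Does the C6-O8 distance go along with the barrier? Among the four members, in every pair that differs in both, the lower barrier in electronic energy above the separated molecules at ωB97M-V/def2-TZVP//B3LYP-D3(BJ)/def2-SVP in the gas phase goes with the longer C6-O8 distance at the transition state.

The second new bond comes next. In rising order of the length of C7-C2 at the transition state: the 1,3-dioxolan-2-yl member, 2.03 Å, and the difluoromethyl member, 2.05 Å, and the acetoxymethyl member, 2.06 Å, about the same; the oxazol-2-yl member, 2.10 Å.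

By bond order is meant the Wiberg bond order in the IAO basis, at B3LYP-D3(BJ)/def2-SVP. On that measure, the two forming bonds have made 38% of their change in bond order on average at the transition state of the difluoromethyl member, and the two forming bonds have made 38% of their change in bond order on average at the transition state of the 1,3-dioxolan-2-yl member. For the two remaining members, the two forming bonds have made 39% of their change in bond order on average at the transition state of the acetoxymethyl member, and the two forming bonds have made 40% of their change in bond order on average at the transition state of the oxazol-2-yl member. The transition state of the difluoromethyl member is early, and the transition state of the 1,3-dioxolan-2-yl member is early. The transition state of the acetoxymethyl member is early, while the transition state of the oxazol-2-yl member is central.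

How evenly do the two new bonds change? In rising order of the synchronicity at the transition state: the 1,3-dioxolan-2-yl member, 0.78, and the difluoromethyl member, 0.80, and the acetoxymethyl member, 0.83, about the same; the oxazol-2-yl member, 0.93. At the transition state of the 1,3-dioxolan-2-yl member, C6-O8 is less advanced than C7-C2.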